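`[CH:9]#[N+:3][NH-:4].C[C:7](C)=[CH2:2]>>C[C:7]1(C)[CH:9]=[N:3][NH:4][CH2:2]1`

`[CH:9]#[N+:3][NH-:4].C[C:7](C=O)=[CH2:2]>>C[C@:7]1(C=O)[CH:9]=[N:3][NH:4][CH2:2]1`

Taken from left to right as drawn, the one reaction is a 1,3-dipolar cycloaddition of a nitrile imine to an alkene and so is the other.

The formyl member has a formyl group on C7 where the methyl member has a methyl group. On the left-hand side of each member stand two molecules: the nitrile imine, with a formal plus charge on N3 and a formal minus charge on N4, and an alkene with its double bond C7-C2. On the right-hand side of each stands one molecule, a ring of five atoms running C7, C9, N3, N4, C2 and carrying no formal charges. The right-hand side has two bonds that the left-hand side lacks: C9-C7 and N4-C2. C7-C2 drops to a single bond. C9-N3 is drawn triple on the left and double on the right. As drawn, no bond is gone altogether. On both sides the changed group stands directly on C7, an atom whose bonds change: in the alkene at the left, in the ring at the right.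

What is compared throughout is the electronic reaction energy at B3LYP-D3(BJ)/def2-SVP; a reaction energy is, for both members, the difference between the separate, relaxed molecules of the two sides, left-hand side subtracted from right-hand side; in the solvent model no structure is relaxed again: reactants and products stand as optimised in the gas phase; a difference of 1.0 kcal/mol or less is too close to call; above that, the lower reaction energy is the more negative or less positive one. The methyl member's reaction energy in the gas phase amounts to -60.1 kcal/mol, the formyl member's to -56.6 kcal/mol; the two differ by 3.5 kcal/mol, with the methyl member the lower. In a conductor-like polarizable continuum model of toluene the methyl member shows a reaction energy of -59.4 kcal/mol, the formyl member one of -55.8 kcal/mol, so that the methyl member lies 3.6 kcal/mol lower. The formyl member's reaction energy less the methyl member's equals the energy of an exchange on paper, in which the formyl member's reaction runs forwards and the methyl member's backwards. As the medium changes, the methyl member's reaction energy shifts by +0.7 kcal/mol, the formyl member's by +0.8 kcal/mol; the difference between the two changes by 0.1 kcal/mol, from +3.5 kcal/mol to +3.6 kcal/mol. Within the class (149 counted pairs from 178 reactions), one reaction energy shifts by 0.7 kcal/mol and a pair's difference by 0.4 kcal/mol (median sizes); in eight pairs out of ten the difference changes by 0.6 kcal/mol at most; 101 pairs can be ranked in the gas phase, and in the conductor-like model of toluene the ranking is unchanged in 92, reversed in none and lost, as too close, in 9; that count includes this pair. For a pair of the class that was not counted, the difference in the gas phase serves as the estimate in the conductor-like model of toluene, to within 0.6 kcal/mol eight times out of ten; the ranking is kept in 92 of 101 ranked pairs; one reaction energy alone shifts by 0.7 kcal/mol in the median, more than the 0.4 kcal/mol of a difference but short of double; whether the continuum model is right in itself, these counts do not say. In this pair the difference changes by 0.1 kcal/mol, within the rule's 0.6 kcal/mol; in the gas phase as in the conductor-like model of toluene, the lower reaction energy belongs to the methyl member.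

How often such an estimate holds was counted on some computed cases of the class; for further cases it may hold less often.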